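On seeing `[H]/N=[C:3](\[C:9](C)=[N:4]\[H])[CH:1](N)[CH3:5]`, the forecaster thought of a hydrogen handed over inside a ring of reacting atoms. What can be read off the drawing before anything is trusted? H5 sits on C5, the methyl carbon attached to C1. C1 bears an amino group and is bonded to C3, an imine carbon. C3 is bonded to C9, whose imine nitrogen is N4. In the products, `N[CH:1]=[CH2:5]` and `C[C:9]([NH2:4])=[C:3]=N`, the former H5 sits on N4. Between the two drawings N4-H5 forms, C5-H5 breaks and C1-C3 breaks. C1-C5 rises to a double bond, C3-C9 rises to a double bond, and C9-N4 drops to a single bond.

How high should the barrier be? The forecaster reasoned that the amino group on C1 would feed electron density into the new double bond and so ease the loss of C1-C3. It thought that N4 would accept the hydrogen readily, since the neighbouring imine could take up the charge developing there. The forecaster argued that cleaving a carbon-carbon single bond with a hydrogen shifting from carbon to nitrogen would be costly all the same, and that falling apart into two molecules would cost energy as well. Its barrier guess was expected to sit below that of an unsubstituted case because of the donor group.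

Where should the transition state lie? The forecaster expected C1-C3 to need stretching before the hydrogen was committed. Weighing this against the energy cost of the fragmentation, the forecaster concluded that the transition state would be central. Its lengths for C1-C3 and N4-H5 were guessed to suit that.

What has to be known before any number is believed is whose number it is.

The RGD1 data set reports no path followed from this saddle point at a DFT level; it assigned the saddle point to this reaction with a trained classifier. The saddle point and the energies are the set's: electronic energies at B3LYP-D3/TZVP in the gas phase, each side as the set optimised it, each molecule on its own. Ours, at B3LYP-D3(BJ)/def2-SVP on the set's geometries, are the bond orders (Wiberg, IAO basis) and the IAO charges.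

The geometry comes before the energy. The hydrogen has two partners at the saddle point, and the distance to the acceptor is the one to ask about: the optimised structure has N4-H5 measuring 1.39 Å at the transition state. On that distance, the forecast of 1.35 Å for N4-H5 was 0.04 Å too short, which counts as a hit. On the carbon side of the hydrogen the structure shows C5-H5 measuring 1.31 Å.

What of the carbon-carbon bond that is given up? The calculation finds C1-C3 measuring 2.41 Å. The forecast of 2.15 Å for C1-C3 was 0.26 Å too short.

A length alone does not say how much bonding remains, and bond orders answer that. The analysis assigns an N4-H5 bond order of 0.38, and the bond order of C5-H5 at the transition state, 0.53, is larger than that of C1-C3, 0.24. The three bonds that only change order can be asked the same thing; they show a C1-C5 bond order of 1.30 at the transition state, a C3-C9 bond order of 1.44 and a C9-N4 bond order of 1.35.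

How far has each bond come, counted as a share of its own change? For the hydrogen: N4-H5 stands at 41% of its change in bond order, and C5-H5 stands at 45% of its change in bond order. For the carbon skeleton, C1-C3 stands at 75% of its change in bond order. Set side by side, at the transition state, N4-H5 is less advanced than C1-C3, and at the transition state, C5-H5 is less advanced than C1-C3. The evenness of the six changes is expressed as a synchronicity of 0.80 at the transition state. Over the bonds that form and break, the three forming and breaking bonds have made 54% of their change in bond order on average at the transition state. As to the position of the saddle point, the blind forecast that the transition state would be central holds: the transition state is central.

Only the energies remain. What does the fragmentation cost overall? The two sides give a reaction energy that comes to 38.8 kcal/mol. For the way back there is a reverse barrier of 24.7 kcal/mol above the separate products. In the forward direction the saddle point stands as a 63.5 kcal/mol barrier above the reactant. Concerning this height, the blind forecast of 40.0 kcal/mol for the barrier was 23.5 kcal/mol too low.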